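My way in is the forecaster's first thought. The forecaster pictured a four-centre fragmentation of a conjugated chain. It reasoned that the nitrogen would shift across while the carbon chain is cut.

I check that against the drawing myself. The reactant is `C=[CH:7]/[C:8](N)=[C:4](/C)[NH:9]O`. C7 is bonded to C8. C8 carries an amino group and is double-bonded to C4. C4 carries a methyl group and N9. N9 carries a hydroxyl group. The products are `C[C:4]#[C:8]N` and `C=[CH:7][NH:9]O`. Three bonds change as drawn. N9-C7 forms. C8-C7 breaks. N9-C4 breaks. The four reacting atoms make a ring of four at the saddle point. I accept that and go on.

Now the forecaster's cost estimate. The forecaster reasoned that two sigma bonds are given up for one sigma bond and one extra pi bond. It thought that the amino group would help by steadying positive character at the neighbouring carbon. It thought that the lone pair on nitrogen could reach for its new carbon while it kept its grip on the old one. The forecaster judged that the four-membered arrangement would leave the changing bonds badly aligned, and that no orbital symmetry would help. A costly step was expected on that reasoning.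

Next, the look of the saddle point. The forecaster argued that an energy-consuming, symmetry-disfavoured fragmentation should have a late transition state. It expected the carbon-carbon bond to be well stretched there, and it expected the new nitrogen-carbon bond to be fairly short.

That is the forecast. I turn to the geometry. The calculation gives N9-C7 at 1.52 Å and C8-C7 at 1.71 Å and N9-C4 at 2.05 Å at the transition state.

I want bond orders too, and one convention comes with them: charges are IAO charges and bond orders are Wiberg bond orders in the IAO basis, at B3LYP-D3(BJ)/def2-SVP on the data set's geometries. The calculation gives an N9-C7 bond order of 0.88 at the transition state, a C8-C7 bond order of 0.66 and an N9-C4 bond order of 0.37. The carbon-carbon bond that stays has a C4-C8 bond order of 1.92. On how far each has come: N9-C7 stands at 78% of its change in bond order, and C8-C7 stands at 38% of its change in bond order. For the third bond, N9-C4 stands at 65% of its change in bond order. I compare the carbon-carbon bond with each nitrogen bond: at the transition state, N9-C7 is further along than C8-C7, and at the transition state, C8-C7 is less advanced than N9-C4. Over the whole set, on average the three forming and breaking bonds stand at 60% of their change in bond order at the transition state.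

Now I need energies. The convention is this: the level is B3LYP-D3/TZVP in the gas phase and the energies are given in electronic energy, unless something else is named; a barrier is counted from the reactant as the data set optimised it on its own. Bond orders and charges are ours, at B3LYP-D3(BJ)/def2-SVP on the geometries of the RGD1 data set; the energies are that set's own, at B3LYP-D3/TZVP; the set assigned the saddle point to this reaction with a trained classifier, and it reports no path followed from it at a DFT level. The calculation gives a barrier of 88.4 kcal/mol in electronic energy at B3LYP-D3/TZVP in the gas phase (above the reactant as the data set optimised it on its own). Between the two sides it gives a 40.5 kcal/mol reaction energy in electronic energy at B3LYP-D3/TZVP in the gas phase (between the molecules of the two sides, each as the data set optimised it on its own). For the way back it gives a reverse barrier in electronic energy at B3LYP-D3/TZVP in the gas phase (above the separate products, each as the data set optimised it on its own) that comes to 47.9 kcal/mol.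

I go item by item. On the position of the saddle point: the blind forecast that the transition state would be late holds: this is a late transition state. On the forming bond: the blind forecast of 1.95 Å for N9-C7 at the transition state came out 0.43 Å too long. On the carbon-carbon bond: the forecast of 2.10 Å for C8-C7 came out 0.39 Å too long. On the height: the blind forecast of 63.0 kcal/mol for the barrier in electronic energy at B3LYP-D3/TZVP in the gas phase (above the reactant as the data set optimised it on its own) came out 25.4 kcal/mol too low.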